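The step on the page is `COc1ccccc1S[C:4]([O:5][CH2:8][CH:9]=[CH2:2])=[S:3]>>COc1ccccc1S[C:4](=[O:5])[S:3][CH2:2][CH:9]=[CH2:8]`. The forecaster thought of the payoff straight away. It reasoned that a carbon-oxygen double bond and a carbon-sulfur single bond should be clearly worth more than the carbon-sulfur double bond and carbon-oxygen single bond they replace.

Now read the drawing as a bench chemist would. C4 carries the double-bonded sulfur S3, the oxygen O5 and an aryl thio group. The ring of that aryl group also bears a methoxy group, on the carbon next to the one holding the sulfur. O5 holds the allyl chain through C8, and C9 and C2 complete that chain. In the product, S3 holds the chain through C2, and C8 is the free methylene end. The step drawn here, read from left to right, is a concerted [3,3] rearrangement of an O-allylic thiono compound to the S-allylic thiolo compound. S3-C2 forms and O5-C8 breaks. C4-O5 rises to a double bond, S3-C4 drops to a single bond, C8-C9 rises to a double bond and C9-C2 drops to a single bond, all in the same step. S3, C4, O5, C8, C9 and C2 make up a ring of six atoms at the transition state, and in the calculation they lie in a boat.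

The forecaster reasoned that a strong driving force should put the saddle point early. It expected the structure there to stay close to the reactant. The breaking bond should be only moderately stretched, and the forming bond should still be long. The forecaster pictured a long S3-C2 contact for a large, polarisable sulfur. For the smaller oxygen it expected a shorter stretch in O5-C8. The forecaster reasoned that the boat would suffer from eclipsing and from a flagpole contact, which it mistakenly placed between the sulfur and the terminal allyl carbon; in such a boat the flagpole positions are at C4 and C9. It concluded that the boat should cost more than a chair would, and that the lone pairs of the aryl thio group should add slightly to the barrier.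

Now to the energies. Unless something else is named, an energy here is an electronic energy at ωB97M-V/def2-TZVP on geometries from B3LYP-D3(BJ)/def2-SVP in the gas phase, and a barrier is counted from the reactant at its lowest located minimum. The calculation places between the two ends of the step a reaction energy in electronic energy between the separate, relaxed molecules of the two sides at ωB97M-V/def2-TZVP//B3LYP-D3(BJ)/def2-SVP in the gas phase that comes to -14.3 kcal/mol. How high is the climb? It comes out as a 30.6 kcal/mol barrier in electronic energy above the reactant at its lowest located minimum at ωB97M-V/def2-TZVP//B3LYP-D3(BJ)/def2-SVP in the gas phase. The blind forecast of 31.0 kcal/mol for the barrier in electronic energy above the reactant at its lowest located minimum at ωB97M-V/def2-TZVP//B3LYP-D3(BJ)/def2-SVP in the gas phase came out 0.4 kcal/mol too high, which counts as a hit.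

Next come the two bonds that are made and broken. On the sulfur side, the calculation shows S3-C2 at 1.84 Å at the product end of the path and S3-C2 at 2.61 Å at the transition state. The forecast of 2.52 Å for S3-C2 came out 0.09 Å too short, which counts as a hit. On the oxygen side, the optimised structure has O5-C8 at 1.44 Å at the reactant end of the path and O5-C8 at 1.90 Å at the transition state. The forecast of 2.02 Å for O5-C8 came out 0.12 Å too long, which counts as a hit.

How far has each bond come at the saddle point? Charges are IAO charges and bond orders are Wiberg bond orders in the IAO basis, at B3LYP-D3(BJ)/def2-SVP. The atoms that trade partners can be read first, reactant beside saddle point. The oxygen shows a charge of -0.30 e on O5 at the reactant end of the path and a charge of -0.38 e on O5 at the transition state. The sulfur shows a charge of -0.19 e on S3 at the reactant end of the path and a charge of -0.16 e on S3 at the transition state. The two bonds at the heart of the step stand at S3-C2 with a bond order of 0.29 and O5-C8 with a bond order of 0.43. Around the central carbon the ring has C4-O5 with a bond order of 1.43 and S3-C4 with a bond order of 1.40. The allyl frame has C8-C9 with a bond order of 1.34 and C9-C2 with a bond order of 1.57. S3-C2 has made 30% of its change in bond order, and O5-C8 has made 52% of its change in bond order. The two forming and breaking bonds have made 41% of their change in bond order on average. At the transition state, S3-C2 is less advanced than O5-C8. The pair comes with a synchronicity of 0.72 at the transition state. Along the path the bonds change in one stage. As for the position of the saddle point, the blind forecast that the transition state would be early does not hold: the saddle point is central.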